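`C=C[C:3]#[N+:5][O-:9].N#CC[N:6]=[CH2:8]`

Take nothing on trust, the ring included. Five atoms make it up, C3, N5, O9, C8 and N6, and the drawing says where each of them stands: `C=C[C:3]#[N+:5][O-:9].N#CC[N:6]=[CH2:8]>>C=C[C:3]1=[N:5][O:9][CH2:8][N:6]1CC#N`.

The step drawn here, read from left to right, is a 1,3-dipolar cycloaddition of a nitrile oxide to an imine.

Read the left side atom by atom. C3, N5 and O9 belong to `C=C[C:3]#[N+:5][O-:9]`, where C3 carries the vinyl group and is drawn with a triple bond to N5; N5 bears the positive formal charge and O9 the negative one. N6 and C8 belong to `[CH2:8]=[N:6]CC#N`, where N6 is drawn with a double bond to the methylene end C8 and carries the cyanomethyl group. Now the right side. In `C=C[C:3]1=[N:5][O:9][CH2:8][N:6]1CC#N` the ring runs from C3 to N5, O9, C8, N6 and back to C3. Two bonds form, C3-N6 and O9-C8. C3-N5 is drawn double there, and N6-C8 drops to a single bond. N5 and O9 stay joined, and the drawn formal charges are gone. The vinyl group and the cyanomethyl group, with its cyano group, lie outside the ring.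

The drawing settles nothing about energy or timing; for those the calculation has to speak. Unless something else is named, an energy here is an electronic energy at B3LYP-D3(BJ)/def2-SVP in the gas phase, and a barrier is counted from the complex of the two partners. Charges are IAO charges and bond orders are Wiberg bond orders in the IAO basis.

Start with the two distances, C3-N6 and O9-C8. What do they measure on the climb, and at what energy? At 25% of the stretch of the path in which the bonds change the electronic energy at B3LYP-D3(BJ)/def2-SVP in the gas phase is 13.0 kcal/mol above the complex of the two partners, with C3-N6 at 2.14 Å (bond order 0.23), O9-C8 at 2.37 Å (0.17).

And the summit: where does the transition state lie? The transition state comes at 32% of the stretch of the path in which the bonds change. How high is that point? The computed climb comes out as a 13.6 kcal/mol barrier in electronic energy above the complex of the two partners at B3LYP-D3(BJ)/def2-SVP in the gas phase, and beside it stands a 16.2 kcal/mol barrier in electronic energy above the complex of the two partners at ωB97M-V/def2-TZVP//B3LYP-D3(BJ)/def2-SVP in the gas phase. The path has a single stage.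

A place on the path is one thing, but what do the bond orders say at that saddle point? The two forming bonds have made 27% of their change in bond order at the transition state, on average: by that measure (under 40% early, over 60% late) it is early; where it lies on the way, in per cent of the stretch, is another measure.

Do C3-N6 and O9-C8 change together or one after the other? Along the path O9-C8 lags behind C3-N6. Where, then, does each of the two reach its midpoint? C3-N6 is half changed at 43% of the stretch of the path in which the bonds change, and O9-C8 is half changed at 61% of that stretch.

What do C3-N6 and O9-C8 measure further on, past the transition state? At 74% of the stretch of the path in which the bonds change the electronic energy at B3LYP-D3(BJ)/def2-SVP in the gas phase is 10.3 kcal/mol below the complex of the two partners, with C3-N6 at 1.48 Å (bond order 0.94), O9-C8 at 1.94 Å (0.59). At 74% of that stretch the path is not yet at its end: the energy there lies 20.0 kcal/mol above the minimum at the product end of the path. The calculation gives a reaction energy in electronic energy between the minima at the two ends of the path at B3LYP-D3(BJ)/def2-SVP in the gas phase that comes to -30.3 kcal/mol.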